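Start with the drawing. One molecule is trifluoronitromethane, `FC(F)(F)[N+:5](=[O:7])[O-:6]`: the nitrogen N5 carries the trifluoromethyl group and two oxygens, O6 and O7, with a formal plus charge on N5 and a formal minus charge on O6. The other is methyl acrylate, `COC(=O)[CH:1]=[CH2:4]`: the ester group sits directly on C1, and C1 is double-bonded to C4, a methylene end that carries only its two hydrogens.

The product is `COC(=O)[C@@H:1]1[CH2:4][O:7][N:5](C(F)(F)F)[O:6]1`, a five-membered ring that runs C1, O6, N5, O7, C4 and back to C1. The ester group stays on C1, and the trifluoromethyl group stays on N5, which now stands between two ring oxygens. Both oxygens of the nitro group end up in the ring, and the drawn formal charges on N5 and O6 are gone.

Reading the atoms across, two bonds form. O7-C4 closes on the methylene end, and O6-C1 closes on the carbon that holds the ester. C4-C1 drops to a single bond, and so does O7-N5.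

That leaves what a drawing cannot tell me, and these are the things I want to know about any new ring. How high is the climb? Where along the path does the transition state lie? Do the two new bonds change together or one after the other? And does the path stop anywhere between the starting materials and the ring?

Two conventions come next. The level is B3LYP-D3(BJ)/def2-SVP in the gas phase and the energies are given in electronic energy, unless something else is named; a barrier is counted from the complex of the two partners. The bond orders are of Wiberg's kind, in the IAO basis and the charges are IAO charges.

The transition state in the calculation is the endo one, with the ester carbonyl s-cis to the C4-C1 double bond and the reacting atoms in a ring of five atoms.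

Two gaps are worth watching along the path: the one between O7 and the methylene carbon C4, and the one between O6 and the ester-bearing carbon C1. In the calculation, at 25% of the stretch of the path in which the bonds change the electronic energy at B3LYP-D3(BJ)/def2-SVP in the gas phase is 15.1 kcal/mol above the complex of the two partners, with O7-C4 at 2.22 Å (bond order 0.15), O6-C1 at 2.31 Å (0.12).

The next place to look is the top of the climb, with the same two gaps and their bond orders in view. At 59% of that stretch the energy is 25.3 kcal/mol, with O7-C4 at 1.85 Å (bond order 0.53), O6-C1 at 1.98 Å (0.43).

Now for the position of that top. On this question, the transition state comes at 59% of the stretch of the path in which the bonds change, and judged by how far the bond changes have come, the transition state is central.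

Next comes the height, the number a synthetic chemist asks for straight away. The climb comes out as a 25.3 kcal/mol barrier in electronic energy above the complex of the two partners at B3LYP-D3(BJ)/def2-SVP in the gas phase. The calculation's second figure for it is a 29.1 kcal/mol barrier in electronic energy above the complex of the two partners at ωB97M-V/def2-TZVP//B3LYP-D3(BJ)/def2-SVP in the gas phase.

Back to the two new bonds, each with its own marker on the path. O7-C4 is half changed at 54% of the stretch of the path in which the bonds change, and O6-C1 is half changed at 62% of that stretch.

That leaves the whole route, from the two starting molecules through to the closed ring, where the path runs in one stage.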